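Which bonds change in `C[CH:7](C/[CH:5]=[CH:1]\O)[CH:3]=O>>C[CH:7]1C[CH:5]1[CH:1](O)[CH:3]=O`, and what barrier does this step have? The ring of reacting atoms at the saddle point has four members: C7, C3, C1 and C5. Two carbon-carbon bonds form, a carbon-carbon bond breaks and a carbon-carbon double bond becomes a single bond: this pattern the step shares with the other members of its class, steps that start from one molecule, all from a public data set, all recomputed at one level. Membership goes by the changing bonds and by which of them share an atom, not by what else the molecule bears; the largest member has 10 non-hydrogen atoms. The reactant is an open chain with an aldehyde group at one end and an enol at the other. C3 is the aldehyde carbon: it bears a doubly bonded oxygen and one hydrogen, and a single bond joins it to C7. C7 is the branch point of the chain and bears a methyl group, one hydrogen and a methylene carbon. That methylene carbon links C7 to C5. C5 bears one hydrogen and is joined to C1 by the double bond, which is drawn cis. C1 bears the hydroxyl group and one hydrogen. In the step C7-C3 breaks, C3-C1 forms as a new bond, C7-C5 forms as a new bond, and C1-C5 drops to a single bond. The product is a hydroxy aldehyde with a new three-membered carbon ring made of C7, C5 and the methylene carbon; C1 is now a side-chain carbon on C5 and bears the hydroxyl group, one hydrogen and the aldehyde carbon C3. In this class one molecule passes through the saddle point; level, geometries and harmonic frequencies: B3LYP-D3(BJ)/def2-SVP, gas phase; both barriers count from the minimum at the reactant end of the path. The zero-point energy is the vibrational energy left at absolute zero; the saddle point's share less the starting point's is added to the electronic barrier. This step has an electronic barrier of 75.4 kcal/mol; with zero-point energy it stands at 73.8 kcal/mol: a correction of -1.6 kcal/mol. 257 steps counted for the class: a median correction of -2.0 kcal/mol, four in five between -3.1 kcal/mol and -1.3 kcal/mol; this step's correction lies inside that range. With 2.0 kcal/mol taken off, the electronic barrier met the barrier with zero-point energy within 1.1 kcal/mol in at least four of five counted steps; the same serves for a further step of the class. For this step the median correction gives 73.4 kcal/mol, the computed barrier 73.8 kcal/mol: a gap of 0.4 kcal/mol, inside the margin.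

How often such an estimate holds was counted on some computed cases of the class; for further cases it may hold less often.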